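The structure `[nH]1c(Cc2ccccc2)nc2[cH:4][c:3]([NH:2][C:5]([CH:7](CC)CC)=[O:1])c(N(C)C)cc21` can be read from its benzyl end. A phenyl ring joins through a methylene carbon to the imidazole ring of a benzimidazole, at the carbon between the ring nitrogens, of which the one bearing hydrogen lies on the far side from C4. The fused benzene ring carries a dimethylamino group on the carbon beside C3, and C4, which holds hydrogen, flanks C3 on its other side. C3 bears N2, which holds H2 and joins the carbonyl carbon C5. C5 carries O1 and the branched carbon C7, from which ethyl groups extend. C5-N2 is the bond that turns, and H2 and C3 are the groups carried around it relative to O1. What happens here is a turn about the bond from carbon to nitrogen in an N-aryl amide. At the outset H2 stands on the side of O1, and at the finish C3 does. The source of both geometries and energies is a neural network potential named OrbMol v2.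

A forecast came first; it saw the drawing, the kind of step and a note on the starting form, and no number. The forecaster read the outset as the crowded cis-type amide, with C3 beside the bulky carbon C7, and the finish as the usual trans-type arrangement, and it therefore called the step downhill. It took the gain of a simple secondary amide as a base and enlarged it, reasoning that the branched group on C5 pushed against the ring at the outset and turned it out of the amide plane. At the finish, it reasoned, the ring could lie closer to planar, with the hydrogen on C4 touching O1 and H2 leaning toward the nitrogen of the dimethylamino group for a weak hydrogen bond. It traced the barrier to breaking the conjugation of the N2 lone pair with the carbonyl, and it started from the cost of that break in a plain amide. It then cut that cost, as the aryl group on N2 already competed for the lone pair and crowding already destabilised the outset. At the top it pictured N2 pyramidalising and C5-N2 stretching as the bond lost its double-bond character.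

OrbMol v2 approximates ωB97M-V in def2-TZVPD. What happens to the turning bond and its nitrogen? C5-N2 stands at 1.45 Å at the top, against 1.38 Å at the outset and 1.36 Å at the finish. The angle sum at N2 goes from 355° at the outset to about 330° at the top and to 360° at the finish. At the outset the torsion angle O1-C5-N2-H2 is about -10°, at the top 40°, at the finish about 180°. At the top the torsion angle O1-C5-N2-C3 comes to -77°; it is about -160° at the outset and about 0° at the finish. At the top both groups on N2 lean toward O1, one on each face of the carbonyl plane. N2-C3 turns as well on the way: the twist about N2-C3 (zero when flat) moves from about 60° through about 65° at the top to about 15°.

What does the turn cost? Gas-phase electronic energy is meant, counted from the first minimum, where nothing else is named. The step takes a climb of 10.8 kcal/mol in electronic energy to the saddle point and a barrier of 10.1 kcal/mol in free energy (298 K, one atmosphere, Grimme's treatment of low modes). A single starting conformer stands behind the barrier. Counted from the start, the final form is 7.1 kcal/mol lower in electronic energy, and the free energy of the step at 298 K comes to -8.3 kcal/mol. The finish faces a barrier of 17.9 kcal/mol in electronic energy for the way back. Just one of the two paths over the top was followed.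

How did the forecast fare? The guess of 13.5 kcal/mol for the barrier in electronic energy came out 2.7 kcal/mol too high. For the end minus the start in electronic energy the guess came to -4.5 kcal/mol, 2.6 kcal/mol too high. The guess for the axis at the transition state, 1.44 Å, came out 0.01 Å too short.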